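One molecule, `CC[C:7]#[N+:2][CH2-:6]`, carries an ethyl group on C7, while N2 links C7 to C6, a bare methylene end. The other, `N#CC[CH:8]=[CH2:4]`, carries a cyanomethyl group on C8, and C4 at the far end of its double bond is an unsubstituted methylene. Each reacting end of the pair is thus either substituted or bare.

What can the two molecules make? Two new carbon-carbon bonds must form, and the ends can pair in two ways. The substituted carbon at substituted carbon path is drawn as `CC[C:7]#[N+:2][CH2-:6].N#CC[CH:8]=[CH2:4]>>CC[C:7]1=[N:2][CH2:6][CH2:4][C@@H:8]1CC#N`. Here C7-C8 forms and C6-C4 forms, and the product is `CCC1=NCC[C@@H]1CC#N`. The substituted carbon at unsubstituted carbon path is drawn as `CC[C:7]#[N+:2][CH2-:6].N#CC[CH:8]=[CH2:4]>>CC[C:7]1=[N:2][CH2:6][C@H:8](CC#N)[CH2:4]1`. Here C7-C4 forms and C6-C8 forms, and the product is `CC[C:7]1=[N:2][CH2:6][C@H:8](CC#N)[CH2:4]1`. C8-C4 drops to a single bond and C7-N2 drops from a triple to a double bond on either path. Each product holds a five-membered ring with one nitrogen in it. In `CC[C:7]1=[N:2][CH2:6][CH2:4][C@@H:8]1CC#N` the two groups stand on neighbouring ring carbons, and in `CC[C:7]1=[N:2][CH2:6][C@H:8](CC#N)[CH2:4]1` one ring carbon, C4, stands between them.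

Which pairing should carry the lower barrier? The forecaster reasoned that the filled orbital of the dipole would have its largest lobe on C7. It reasoned that the empty orbital of the alkene would have its largest lobe on C4. The forecaster argued that pairing C7 with C4 would give the better overlap in the leading bond. The forecaster judged that joining C7 to C8 would press two substituted carbons against each other. Each substituted atom would meet an unsubstituted partner on the other path, and both effects should point the same way. The forecaster expected that the substituted carbon at unsubstituted carbon path would have the lower barrier.

For the energies, the setting, unless another is named: electronic energy, ωB97M-V/def2-TZVP//B3LYP-D3(BJ)/def2-SVP, the gas phase, with a barrier measured from the separated molecules. On the two barriers, the blind forecast that the substituted carbon at unsubstituted carbon path would have the lower barrier does not hold: the barrier in electronic energy above the separated molecules at ωB97M-V/def2-TZVP//B3LYP-D3(BJ)/def2-SVP in the gas phase on the substituted carbon at substituted carbon path, 3.1 kcal/mol, and that on the substituted carbon at unsubstituted carbon path, 3.5 kcal/mol, are about the same.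

How wide is the gap between them? The barrier in electronic energy above the separated molecules at ωB97M-V/def2-TZVP//B3LYP-D3(BJ)/def2-SVP in the gas phase of the substituted carbon at unsubstituted carbon path and that of the substituted carbon at substituted carbon path lie 0.4 kcal/mol apart, which counts as about the same. The substituted carbon at substituted carbon path and the substituted carbon at unsubstituted carbon path lie too close to name a winner.

What do the two saddle points look like? Take the forming bonds one path at a time. C7-C8 at the transition state of the substituted carbon at substituted carbon path, 2.44 Å, and C6-C4, 2.46 Å, are about the same. The other pairing has its own pair of distances: C7-C4 at the transition state of the substituted carbon at unsubstituted carbon path, 2.37 Å, is shorter than C6-C8, 2.59 Å.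

The next question concerns the bonding at these points. Bond orders are Wiberg bond orders in the IAO basis, at B3LYP-D3(BJ)/def2-SVP. C7-C8 has made 24% of its change in bond order at the transition state of the substituted carbon at substituted carbon path, and C6-C4 has made 26% of its change in bond order. At the transition state of the substituted carbon at substituted carbon path, C6-C4 and C7-C8 are about equally far along. On the other path, C7-C4 has made 25% of its change in bond order at the transition state of the substituted carbon at unsubstituted carbon path, and C6-C8 has made 22% of its change in bond order. At the transition state of the substituted carbon at unsubstituted carbon path, C7-C4 and C6-C8 are about equally far along. The transition state is early in both paths.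

A second pair of barriers can stand beside the first: the barrier in electronic energy above the separated molecules at B3LYP-D3(BJ)/def2-SVP in the gas phase on the substituted carbon at substituted carbon path, 0.4 kcal/mol, and that on the substituted carbon at unsubstituted carbon path, 0.7 kcal/mol, are about the same.

What remains is the energy of the two products. The reaction energy in electronic energy between the separate, relaxed molecules of the two sides at ωB97M-V/def2-TZVP//B3LYP-D3(BJ)/def2-SVP in the gas phase on the substituted carbon at unsubstituted carbon path, -79.9 kcal/mol, is lower than that on the substituted carbon at substituted carbon path, -78.3 kcal/mol.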